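Begin with what the drawing of `C[N:2]([N:3]=[C:6]=O)[C:5](=O)O` settles. N2 carries a methyl group, the carboxylic acid carbon C5 and the nitrogen N3. N3 is doubly bonded to C6, and C6 bears a doubly bonded oxygen. In the product `C[N:2]1[C:6](=O)[N:3]1[C:5](=O)O` the atoms N2, C6 and N3 make a three-membered ring, C6 is a ring carbonyl carbon, and the acid group stands on N3.

Which bonds have to change for that? N2-C6 forms. C5-N3 forms. N2-C5 breaks, so the acid group moves from one nitrogen to its neighbour. N3-C6 drops to a single bond. At the saddle point the reacting atoms N2, N3, C5 and C6 form a ring of four atoms.

Where do the geometries come from? The saddle point and the minima on both sides of it were optimised at B3LYP-D3(BJ)/def2-SVP in the gas phase; every other level enters as a single point on those geometries.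

A sceptic then has to ask how far the height of this barrier depends on the level that is named with it. What does the dispersion term alone do to it? What does the step to another level do? A convention must be fixed before any energy is quoted: what follows is electronic energy at B3LYP-D3(BJ)/def2-SVP in the gas phase wherever nothing else is named, with each barrier counted from the minimum at the reactant end of the path.

The dispersion question comes first, and here at B3LYP-D3(BJ)/def2-SVP, in electronic energy, the D3(BJ) dispersion term moves the barrier, counted from the minimum at the reactant end of the path, by 0.1 kcal/mol, which counts as about the same.

For the second question, in electronic energy in the gas phase, the change from B3LYP-D3(BJ)/def2-SVP to ωB97M-V/def2-TZVP//B3LYP-D3(BJ)/def2-SVP lowers the barrier, counted from the minimum at the reactant end of the path, by 6.5 kcal/mol.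

With the shifts known, how high is the barrier itself at each level? The optimisation level yields a 69.7 kcal/mol barrier in electronic energy above the minimum at the reactant end of the path at B3LYP-D3(BJ)/def2-SVP in the gas phase.

On the same geometries, the calculation then finds a 69.9 kcal/mol barrier in electronic energy above the minimum at the reactant end of the path at B3LYP/def2-SVP//B3LYP-D3(BJ)/def2-SVP in the gas phase.

Again on those geometries, there is a 63.3 kcal/mol barrier in electronic energy above the minimum at the reactant end of the path at ωB97M-V/def2-TZVP//B3LYP-D3(BJ)/def2-SVP in the gas phase.

What remains to be asked is where the product lies relative to the reactant. The geometry's own level returns a 31.8 kcal/mol reaction energy in electronic energy between the minima at the two ends of the path at B3LYP-D3(BJ)/def2-SVP in the gas phase.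

Next stands a 31.3 kcal/mol reaction energy in electronic energy between the minima at the two ends of the path at B3LYP/def2-SVP//B3LYP-D3(BJ)/def2-SVP in the gas phase.

The closing entry is a 26.7 kcal/mol reaction energy in electronic energy between the minima at the two ends of the path at ωB97M-V/def2-TZVP//B3LYP-D3(BJ)/def2-SVP in the gas phase.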